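Notes to self, starting at the reactant end, where every bond still stands as drawn. The two molecules are `C[C:1](C)=[CH2:9]` and `CC(C)[C:4]([OH:5])=[CH2:8]`. The alkene has C1, which carries two methyl groups, doubly bonded to the methylene end C9. The enol has C4 bearing an isopropyl group, the hydroxyl oxygen O5 with its hydrogen H5, and a double bond to the methylene end C8. The product is `CC(C)[C:4](=[O:5])[CH2:8][C:1](C)(C)[CH3:9]`, a ketone.

Bookkeeping from the drawings. C1-C8 forms and joins the two molecules. C9-H5 forms, which turns C9 into a methyl group. O5-H5 breaks. C4-O5 rises to a double bond. C8-C4 drops to a single bond, and C1-C9 drops to a single bond as well. Going round the reacting atoms gives C1, C9, H5, O5, C4, C8 and back to C1, so the reacting atoms form a ring of six at the transition state.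

Questions to carry along the path. Where do the atoms stand at the start of the stretch in which the bonds change, and what is the energy there? Where on that stretch does the transition state lie? How high is it? How do the hydrogen's old bond and its new bond compare at the top? Does the path have one stage or several?

Conventions, so I do not mix things up later: charges are IAO charges and bond orders are Wiberg bond orders in the IAO basis. Also, energies are given in electronic energy at B3LYP-D3(BJ)/def2-SVP in the gas phase, unless something else is named, and a barrier is counted from the complex of the two partners.

The thing to look at near the start is H5 between O5 and C9, plus the gap between C1 and C8. In the calculation, at 2% of the stretch of the path in which the bonds change the electronic energy at B3LYP-D3(BJ)/def2-SVP in the gas phase is 13.9 kcal/mol above the complex of the two partners, with C9-H5 at 1.85 Å (bond order 0.08), C1-C8 at 2.63 Å (0.05), O5-H5 at 0.99 Å (0.77).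

Next, the location of the top. On this path, the transition state lies at 35% of the stretch of the path in which the bonds change. As a verdict on its character, judged by how far the bond changes have come, the transition state is central.

Now the height. The path's own level yields a barrier in electronic energy above the complex of the two partners at B3LYP-D3(BJ)/def2-SVP in the gas phase that comes to 26.3 kcal/mol. A single-point energy on the same geometry gives a barrier in electronic energy above the complex of the two partners at ωB97M-V/def2-TZVP//B3LYP-D3(BJ)/def2-SVP in the gas phase that comes to 32.5 kcal/mol.

For the hydrogen handover at the top, at the transition state, O5-H5 and C9-H5 are about equally far along. Where each of the three bonds crosses its midpoint is worth writing down too: O5-H5 is half changed at 36% of the stretch of the path in which the bonds change, C9-H5 is half changed at 37% of that stretch, and C1-C8 is half changed at 43% of that stretch.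

On the shape of the profile, the path runs in one stage.

Finally the product end, where the things to check are the former H5 sitting on C9, its distance from O5, and the carbon-carbon link that joins the two former molecules: at 100% of the stretch of the path in which the bonds change the electronic energy at B3LYP-D3(BJ)/def2-SVP in the gas phase is 14.6 kcal/mol below the complex of the two partners, with C9-H5 at 1.09 Å (bond order 0.92), C1-C8 at 1.70 Å (0.91), O5-H5 at 1.89 Å (0.04).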